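`O=C(C(F)F)[N:4]=[S@@:7](c1ccccc1)[CH2:9][CH3:5]`

The sulfur atom S7 carries a phenyl ring and an ethyl group, attached through the methylene carbon C9, and the terminal carbon C5 of that ethyl group bears the hydrogen H5 among its three hydrogens. S7 is drawn with a double link to the nitrogen N4, and N4 carries a difluoroacetyl group, an acyl carbonyl joined to a carbon with two fluorine atoms and one hydrogen. The reaction as drawn is `O=C(C(F)F)[N:4]=[S@@:7](c1ccccc1)[CH2:9][CH3:5]>>[CH2:5]=[CH2:9].O=C(C(F)F)[NH:4][S:7]c1ccccc1`. The step drawn here, read from left to right, is a syn elimination of a sulfilimine over five centres, the nitrogen taking the beta hydrogen, giving an alkene and a sulfenamide. The left side holds one molecule, the sulfilimine, with its stereocentre at S7 marked in the drawing. The right side holds two molecules: ethene, the two-carbon fragment of the former ethyl group, and the sulfenamide, an amide whose nitrogen also bears the phenylthio group. H5-N4 is the new bond on the product side, and it gives the sulfenamide its amide hydrogen. H5-C5 is gone, which leaves C5 with two hydrogens. C9-S7 is gone as well, and this separates the ethyl carbons from sulfur. C5-C9, a single bond in the sulfilimine, rises to a double bond in ethene, with C5 and C9 as its two methylene ends. The link between nitrogen and sulfur is drawn double on the left and single on the right, and S7 carries a stereo mark on the left only.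

Energies, geometries and harmonic frequencies alike come from B3LYP-D3(BJ)/def2-SVP, gas phase; the class is one in which one molecule becomes two; both reaction energies are differences between the separate, relaxed molecules of the two sides, product side less reactant side; each species counts as an ideal gas at 1 atm, 298.15 K. In electronic energy the reaction energy is 0.2 kcal/mol, in free energy -13.4 kcal/mol: this step's correction comes to -13.6 kcal/mol. The entropy term alone comes to -11.8 kcal/mol: two molecules move and turn freely where one did, and what was vibration is now free motion; zero-point energy and thermal enthalpy make up the other -1.8 kcal/mol of the correction. Over 8,144 computed steps of every class in which one molecule becomes two (up to 24 non-hydrogen atoms), the median of the corrections is -15.1 kcal/mol and four in five fall between -17.1 kcal/mol and -13.3 kcal/mol; a step of an unknown class can go by this: take 15.1 kcal/mol off its electronic reaction energy, give or take 2.0 kcal/mol. The margin is too narrow for some kinds of splitting, though, which take off about 18 kcal/mol. The 39 steps counted for this class have their median correction at -14.2 kcal/mol, and four in five of the corrections lie between -15.4 kcal/mol and -13.5 kcal/mol; the step told here stands inside that range. On a further step of the class the estimate of the reaction energy in free energy is its electronic reaction energy less 14.2 kcal/mol, give or take 1.2 kcal/mol, as far as that range reaches from the median; both margins are on the correction between the two kinds of energy, neither on the level's own error. On this step, by the count of molecules alone, 0.2 kcal/mol less 15.1 kcal/mol gives -14.9 kcal/mol, 1.5 kcal/mol from the computed -13.4 kcal/mol: inside the count's margin of 2.0 kcal/mol. The class's rule yields 0.2 kcal/mol less 14.2 kcal/mol, that is -14.0 kcal/mol, and leaves 0.6 kcal/mol to the computed -13.4 kcal/mol: inside the class's margin of 1.2 kcal/mol; on this step the class's rule is the closer of the two.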